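`O=C[CH2:2][C@H:5](C(F)(F)F)[O:3][CH:8]=[O:9]`

Note to self, read the groups first. C2 carries the aldehyde group and the hydrogen H2. Its neighbour C5 carries the trifluoromethyl group and the oxygen O3 of a formate ester. In that formate, O3 is bonded to C8, and C8 carries the carbonyl oxygen O9. Here is the step: `O=C[CH2:2][C@H:5](C(F)(F)F)[O:3][CH:8]=[O:9]>>O=C/[CH:2]=[CH:5]\C(F)(F)F.[O:3]=[CH:8][OH:9]`. The step drawn here, read from left to right, is an ester pyrolysis (syn elimination of an acid from a carboxylic or carbonic ester).

Reading the drawing: H2-O9 forms, H2-C2 breaks and C5-O3 breaks. So H2 goes from C2 to O9, and the formate leaves C5 as formic acid. C2-C5 rises to a double bond, O3-C8 rises to a double bond, and C8-O9 drops to a single bond.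

The forecaster reasoned that the aldehyde on C2 would make H2 easier to transfer. The trifluoromethyl group on C5 should resist positive charge there and should raise the cost of breaking C5-O3. The forecaster expected these two effects to roughly balance and the aldehyde to lower the barrier slightly. C5-O3 should then stay from running ahead, and the forecaster expected H2-C2 to change before it. The transition state should be central. The path should run through one transition state with no intermediate.

Now to the path. Unless something else is named, an energy here is an electronic energy at B3LYP-D3(BJ)/def2-SVP in the gas phase and a barrier is counted from the minimum at the reactant end of the path. Bond orders are Wiberg bond orders in the IAO basis and charges are IAO charges. The reacting atoms C2, H2, O9, C8, O3 and C5 form a ring of six atoms at the transition state. That path is the s-trans one: the carbonyl group on C2 has its oxygen on the side of its bond to C2 away from the forming double bond C2-C5.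

Where does the transition state lie? The transition state comes at 46% of the stretch of the path in which the bonds change. For H2 between C2 and O9, and for C5-O3, 46% of the way along the stretch of the path in which the bonds change, the electronic energy at B3LYP-D3(BJ)/def2-SVP in the gas phase lies 40.1 kcal/mol above the minimum at the reactant end of the path; H2-O9 measures 1.18 Å (bond order 0.47), H2-C2 measures 1.46 Å (0.34), C5-O3 measures 1.78 Å (0.51). On the position of this saddle point, the blind forecast that the transition state would be central holds: early or late is judged here by the bond orders: on average the three forming and breaking bonds have come 56% of their way at the transition state (early under 40%, late over 60%), which makes it central; the place on the way, in per cent of the stretch, is a second measure.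

How high is the climb? One answer is a barrier of 44.0 kcal/mol above the minimum at the reactant end of the path, in electronic energy at ωB97M-V/def2-TZVP//B3LYP-D3(BJ)/def2-SVP in the gas phase. The path's own figure is a barrier of 40.1 kcal/mol above the minimum at the reactant end of the path, in electronic energy at B3LYP-D3(BJ)/def2-SVP in the gas phase. The blind forecast of 41.0 kcal/mol for the barrier in electronic energy above the minimum at the reactant end of the path at B3LYP-D3(BJ)/def2-SVP in the gas phase lies 0.9 kcal/mol over the calculated value and counts as a hit.

Do H2-C2 and C5-O3 change together or one after the other? The blind forecast that H2-C2 would change before C5-O3 along the path has the numbers leaning for it: they put H2-C2 ahead, though not by enough on every measure for a firm call. H2-C2 is half changed at 42% of the stretch of the path in which the bonds change, and C5-O3 is half changed at 48% of that stretch. At the transition state, H2-C2 and H2-O9 are about equally far along, and H2-O9 is further along than C5-O3 at the transition state.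

Then the profile as a whole. The blind forecast that the path would run in one stage holds: the path has a single stage.

Back on the path, for the three bonds H2-O9, H2-C2 and C5-O3, 98% of the way along the stretch of the path in which the bonds change, the electronic energy at B3LYP-D3(BJ)/def2-SVP in the gas phase lies 21.5 kcal/mol above the minimum at the reactant end of the path; H2-O9 measures 0.98 Å (bond order 0.78), H2-C2 measures 1.92 Å (0.05), C5-O3 measures 2.23 Å (0.09). The point at 98% of that stretch is not the path's end: its energy stands 14.6 kcal/mol above the minimum at the product end of the path. The calculation gives a 6.9 kcal/mol reaction energy between the minima at the two ends of the path, in electronic energy at B3LYP-D3(BJ)/def2-SVP in the gas phase.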